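At the reactant end of the path, with every bond still as drawn, the molecule is `COC(=O)[C@@]1(C)C=CC(c2ccc(F)cc2)=C1`, and the whole step reads `CO[C:8](=O)[C@@:4]1(C)[CH:6]=[CH:9][C:3](c2ccc(F)cc2)=[CH:7]1>>CO[C:8](=O)[C@@H:6]1[C:4](C)=[CH:7][C:3](c2ccc(F)cc2)=[CH:9]1`. As drawn, from left to right, this step is a [1,5]-sigmatropic shift of an acyl group around a cyclopentadiene ring.

The reactant has a five-membered ring made of C4, C6, C9, C3 and C7. C4 is the one ring atom with four single bonds: it carries a methyl group and the ester carbon C8, and its ring neighbours are C6 and C7. C8 holds a carbonyl oxygen and a methoxy oxygen. The ring double bonds as drawn are C6-C9 and C3-C7, and the single bond C9-C3 joins them. C6, C7 and C9 each carry one hydrogen, and C3 carries a fluorophenyl group with its fluorine para to the point of attachment.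

The product is `CO[C:8](=O)[C@H:6]1[CH:9]=[C:3](c2ccc(F)cc2)[CH:7]=[C:4]1C`, with a five-membered ring of the same atoms. Now C6 is the ring atom with four single bonds: it bears C8 and its hydrogen, and its ring neighbours are C4 and C9. The ring double bonds in this structure are C4-C7 and C9-C3, and the single bond C3-C7 joins them.

One bond forms and one breaks. C8-C6 forms and C8-C4 breaks. C4 and C6 are directly bonded in both structures, so the ester group ends on the ring atom next to the one that held it. The ring bonds are redrawn in the same step: C4-C7 rises to a double bond, C9-C3 rises to a double bond, C6-C9 drops to a single bond, and C3-C7 drops to a single bond.

The substituents at the reacting atoms are few. C4 keeps its methyl group, and C6 keeps its hydrogen. The fluorophenyl group stands on neither atom: C3 is bonded to C7 and C9, so it lies two bonds from C4 on one side of the ring and two bonds from C6 on the other. The bonds from C8 to its two oxygens are drawn alike in both structures. The calculation traced the path from the saddle point down to these two structures.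

Energies are electronic, at B3LYP-D3(BJ)/def2-SVP in the gas phase, counted from the minimum at the reactant end of the path; how far a bond has come means the share made of its change in Wiberg bond order between the path's two ends. The step has a barrier of 28.3 kcal/mol and a reaction energy of -3.7 kcal/mol. The saddle point has C8-C6 at 1.90 Å (bond order 0.42) and C8-C4 at 1.91 Å (bond order 0.42). The 184 steps of its class, computed alike, have a median of 49% for how far the two forming and breaking bonds have come at the saddle point, and eight of ten lie between 48% and 52%; here it is 50% on the mean: this step lies inside that span. Halved at the median of their reaction energies, -2.7 kcal/mol, these steps show a median of 49% at the saddle points of the half with the lower reaction energies and of 50% in the other half: within a point of each other: in this class the two halves do not part; this step is of the half with the lower reaction energies. Three classes computed alike, in the order of their median reaction energies, each with that median and with the median of how far the bonds have come at its saddle points: 76 steps of the kind a diimide reduction of an alkyne: -89.2 kcal/mol, 16%; 246 steps of the kind a retro-Diels-Alder loss of carbon dioxide from the bicyclic adduct of a 2-pyrone and an alkene: -9.5 kcal/mol, 54%; this step's own class, 184 steps: -2.7 kcal/mol, 49%. Within 3 points of the median of this step's class: there lie eight of ten or more of its steps, and so much a next step of the class has to allow for.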